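`CN(C)C(=O)[C@@H:4]([CH2:5][SiH2:9]C)[F:8]`

The question is what barrier this step has and how far that number differs from level to level of theory.

C4 bears the fluorine F8 and the dimethylamide carbonyl group, and its neighbour C5 is a methylene carbon bearing the silicon Si9, which carries a methyl group and two hydrogens. The reaction as drawn is `CN(C)C(=O)[C@@H:4]([CH2:5][SiH2:9]C)[F:8]>>C[SiH2:9][F:8].CN(C)C(=O)[CH:4]=[CH2:5]`. As drawn, from left to right, this step is a four-centre beta-elimination of a 2-substituted ethylsilane. Comparing the two sides, Si9-F8 forms, Si9-C5 breaks and C4-F8 breaks. C5-C4 rises to a double bond. The fluorine ends on silicon in `C[SiH2]F`, and the carbon skeleton with its amide group remains as `C=CC(=O)N(C)C`.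

The transition state has the s-cis shape: the non-reacting carbonyl group on C4 has its oxygen on the same side of its bond to C4 as the forming double bond C5-C4. The saddle point and the minima on both sides were optimised at B3LYP-D3(BJ)/def2-SVP in the gas phase; the other two levels are single points on those geometries. Two questions stay open. What does going from the geometry's own level to each other level do to the barrier? And how high is the barrier at each of the three levels?

Throughout, energies are given in electronic energy at B3LYP-D3(BJ)/def2-SVP in the gas phase and a barrier is counted from the reactant at its lowest located minimum, unless something else is named. Take B3LYP/6-31G(d) first, a single point in another basis set. Going from B3LYP-D3(BJ)/def2-SVP to B3LYP/6-31G(d)//B3LYP-D3(BJ)/def2-SVP, in electronic energy in the gas phase, lowers the barrier, counted from the reactant at its lowest located minimum, by 1.4 kcal/mol (this shift includes the effect of dropping the dispersion correction). Next stands B3LYP/def2-SVP, which keeps the basis set of the geometry's own level and leaves out the dispersion term. At B3LYP-D3(BJ)/def2-SVP, in electronic energy, the D3(BJ) dispersion term moves the barrier, counted from the reactant at its lowest located minimum, by 0.0 kcal/mol: the two values count as about the same.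

Now the barriers themselves. On the geometries optimised at B3LYP-D3(BJ)/def2-SVP, the saddle point's and those of the minima on both sides, the barrier in electronic energy above the reactant at its lowest located minimum in the gas phase comes to 33.9 kcal/mol at B3LYP-D3(BJ)/def2-SVP, 32.5 kcal/mol at B3LYP/6-31G(d) and 33.9 kcal/mol at B3LYP/def2-SVP.

How do the two sides of the step stand in energy? The calculation has a reaction energy of -8.8 kcal/mol between the separate, relaxed molecules of the two sides, in electronic energy at B3LYP-D3(BJ)/def2-SVP in the gas phase. Next comes a reaction energy of -17.5 kcal/mol between the separate, relaxed molecules of the two sides, in electronic energy at B3LYP/6-31G(d)//B3LYP-D3(BJ)/def2-SVP in the gas phase. Last comes a reaction energy of -15.5 kcal/mol between the separate, relaxed molecules of the two sides, in electronic energy at B3LYP/def2-SVP//B3LYP-D3(BJ)/def2-SVP in the gas phase.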